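`C[O:1][C:9][CH2:5]OC(F)(F)F`

The carbon C9 carries the methoxy group, bound through O1, and has one further neighbour, C5. C5 bears the trifluoromethoxy group, joined through its oxygen, and two hydrogens, one of which is H5. The chain holds no ring, and neither oxygen bears a hydrogen. The step is drawn as `C[O:1][C:9][CH2:5]OC(F)(F)F>>C[O:1]/[CH:9]=[CH:5]/OC(F)(F)F`.

The step drawn here, read from left to right, is a 1,2-shift of hydrogen in a singlet carbene.

H5 moves between two adjacent carbons: the H5-C5 bond breaks and the H5-C9 bond forms in the same step. The C5-C9 bond gains double-bond character. In the product, each of these two carbons holds one hydrogen, with the methoxy group on C9 and the trifluoromethoxy group on C5.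

The drawing shows which bonds change, and it leaves the energy open. A barrier is one saddle point measured against a starting point, in one kind of energy, at one level. How high is it here? From which starting point is it counted? What becomes of it when the same structures are taken at other levels?

Energies are given in electronic energy at ωB97M-V/def2-TZVP//B3LYP-D3(BJ)/def2-SVP in the gas phase and a barrier is counted from the reactant at its lowest located minimum, unless something else is named.

For this step, the calculation finds a barrier that comes to 25.9 kcal/mol above the reactant at its lowest located minimum, in electronic energy at ωB97M-V/def2-TZVP//B3LYP-D3(BJ)/def2-SVP in the gas phase.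

That count begins at the reactant's lowest minimum. Following the path from the saddle point back toward the reactant also ends in a minimum, and this minimum is a starting point of its own. Counted from that end of the path, the same saddle point has a barrier that comes to 25.4 kcal/mol above the minimum at the reactant end of the path, in electronic energy at ωB97M-V/def2-TZVP//B3LYP-D3(BJ)/def2-SVP in the gas phase.

What does the saddle point cost at other levels? With the count back at the reactant at its lowest located minimum, one set of structures, the saddle point and the minima on both sides as optimised at B3LYP-D3(BJ)/def2-SVP, gives a barrier in electronic energy above the reactant at its lowest located minimum in the gas phase of 25.9 kcal/mol at B3LYP-D3(BJ)/def2-SVP, 28.4 kcal/mol at B3LYP/6-31G(d), 28.5 kcal/mol at B3LYP-D3(BJ)/6-31G(d), 24.9 kcal/mol at M06-2X/def2-TZVP and 25.9 kcal/mol at ωB97M-V/def2-TZVP.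

The level of the geometries also serves as the reference for a direct comparison. Set against B3LYP-D3(BJ)/def2-SVP, B3LYP/6-31G(d)//B3LYP-D3(BJ)/def2-SVP raises the barrier, counted from the reactant at its lowest located minimum, by 2.5 kcal/mol; both barriers are in electronic energy in the gas phase. Set against B3LYP-D3(BJ)/def2-SVP, B3LYP-D3(BJ)/6-31G(d)//B3LYP-D3(BJ)/def2-SVP raises the barrier, counted from the reactant at its lowest located minimum, by 2.6 kcal/mol; both barriers are in electronic energy in the gas phase.

Where does the step lead?

The step has a reaction energy of -50.9 kcal/mol between the minima at the two ends of the path, in electronic energy at B3LYP-D3(BJ)/def2-SVP in the gas phase. The path has a reaction energy of -46.7 kcal/mol between the minima at the two ends of the path, in electronic energy at ωB97M-V/def2-TZVP//B3LYP-D3(BJ)/def2-SVP in the gas phase.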